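`C[C:2](=O)[O:1]/[CH:4]=[C:8](/CC#N)[C:6](C)=[O:9]>>C[C:2](=O)[O:9]/[C:6](C)=[C:8](/CC#N)[CH:4]=[O:1]`

`C[C:2](=O)[O:1]/[CH:4]=[C:8](/F)[C:6](C)=[O:9]>>C[C:2](=O)[O:9]/[C:6](C)=[C:8](/F)[CH:4]=[O:1]`

The two reactions drawn here belong to one class: read from left to right, each is a 1,5-shift of an acyl group between the two oxygens of an enol ester of a 1,3-dicarbonyl compound.

In the cyanomethyl member and the fluoro member alike, the reacting framework is a chain of five atoms, O1, C4, C8, C6 and O9, with an acetyl group on O1. C2 is the carbonyl carbon of that acetyl group, and it keeps its methyl group and its own carbonyl oxygen. C4 carries one hydrogen and is double-bonded to C8; C6 carries a methyl group and is the ketone carbon, double-bonded to O9. Each reactant is thus an enol ester with O1 as its enol oxygen. In both reactions the bond O9-C2 forms and the bond O1-C2 breaks. As drawn, C6-C8 rises to a double bond and C4-O1 rises to a double bond; O9-C6 drops to a single bond, and C8-C4 drops to a single bond. The one group that is changed sits on C8: a cyanomethyl group in the cyanomethyl member, a fluorine atom in the fluoro member. C8 is the middle atom of the chain, bonded to C4 and C6; it stands two bonds from O1 and two from O9, and neither the forming nor the breaking bond ends on it. Each product is again an enol ester, now with the acetyl group on O9, and it carries an aldehyde at C4, with O1 as the aldehyde oxygen.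

The energies in both media rest on the geometries optimised in the gas phase; both members' barriers are counted from the reactant at its lowest located minimum; the numbers compared are electronic energies at B3LYP-D3(BJ)/def2-SVP; two barriers that lie 1.0 kcal/mol or less apart count as too close to call.

In the gas phase the calculation gives 18.0 kcal/mol for the cyanomethyl member and 16.7 kcal/mol for the fluoro member, a gap of 1.3 kcal/mol with the fluoro member as the lower.

In a conductor-like polarizable continuum model of toluene, the cyanomethyl member has a barrier of 18.0 kcal/mol and the fluoro member one of 17.5 kcal/mol; the gap, 0.5 kcal/mol, is too close to call.

Between the gas phase and the conductor-like model of toluene the two barriers move by 0.0 kcal/mol (the cyanomethyl member) and +0.8 kcal/mol (the fluoro member); with its sign, as the fluoro member's barrier less the cyanomethyl member's, the gap reads -1.3 kcal/mol and then -0.5 kcal/mol: a move of 0.8 kcal/mol.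

With 311 pairs of 235 reactions of this class counted, the sizes of the moves have these medians: 0.3 kcal/mol for a barrier, 0.2 kcal/mol for a gap; for eight of ten gaps the move is 0.5 kcal/mol or less; 175 of the pairs have a gap that is called in the gas phase: in the conductor-like model of toluene the order is kept in 158 of these, turned round in none and too close to call in 17; this pair is one of those counted.

With a further pair of the class in view, the gap in the gas phase carries over to the conductor-like model of toluene as it is, within 0.5 kcal/mol in eight cases of ten; the barriers themselves move somewhat further: 0.3 kcal/mol in the median against 0.2 kcal/mol, less than twice as far; what is counted is how the change of medium carries through a pair, not the error of the continuum model.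

This pair's own move of the gap, 0.8 kcal/mol, lies beyond the 0.5 kcal/mol of eight in ten; the order of the two is called in the gas phase and too close to call in the conductor-like model of toluene.

How often such an estimate holds was counted on some computed cases of the class; for further cases it may hold less often.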